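What could the forecaster see, and what not? It had the drawn structures, the list of bonds that change, the method and the medium. It had no number from the calculation.

What do the structures say? The reactants are `CC(=O)[NH:2][C:3](C)=O` and `C[C:7]#[N:1]`, and the single product is `CC(=O)[NH:2]/[N:1]=[C:7](/C)[C:3](C)=O`. In the reactant N2 carries two acetyl groups, and C3 is the carbonyl carbon of one of them. C7 and N1 are the two atoms of the cyano group. Between reactants and product C3-C7 forms, N2-N1 forms and N2-C3 breaks. The four reacting atoms N2, C3, C7 and N1 make a ring of four at the saddle point.

How high did the forecaster think the barrier would be? The forecaster reasoned that a ring of four atoms would give poor orbital overlap. It reasoned that N2-C3 would be hard to break, because the neighbouring carbonyl oxygen was thought to strengthen it. The forecaster argued that the second acetyl group would make N2 a poor nucleophile toward N1. It thought that C7 would accept a carbon atom only reluctantly. The forecaster also assumed that the carbonyl oxygen of the migrating acetyl group could stabilise a partly cationic C3, and that this would take something off the barrier.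

Where did it place the transition state? The forecaster reasoned that bond making and bond breaking should be roughly balanced in such a ring. It judged that the reaction should be close to thermoneutral, so it expected a central transition state. N2-C3 was expected to be stretched beyond its normal length, and N2-N1 was expected to be partly made.

What does the saddle point look like? The calculation gives C3-C7 at 1.67 Å and N2-N1 at 2.00 Å and N2-C3 at 1.75 Å at the transition state. To read the bonds further, the bond orders are of Wiberg's kind, in the IAO basis and the charges are IAO charges, at B3LYP-D3(BJ)/def2-SVP on the data set's geometries. The calculation gives a bond order of 0.66 for C3-C7 at the transition state, a bond order of 0.43 for N2-N1 and a bond order of 0.61 for N2-C3. On how far each has come: C3-C7 stands at 71% of its change in bond order, and N2-N1 stands at 41% of its change in bond order. For the breaking bond, N2-C3 stands at 45% of its change in bond order. Over all three, on average the three forming and breaking bonds stand at 52% of their change in bond order.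

How are the energies counted? Here barriers are counted from the separate reactants, each as the data set optimised it on its own; unless something else is named they are given in electronic energy, in the gas phase, at B3LYP-D3/TZVP. The RGD1 data set gives the energies, at B3LYP-D3/TZVP; ours, on the set's geometries, are the bond orders and charges, at B3LYP-D3(BJ)/def2-SVP; the set assigned the saddle point to this reaction with a trained classifier, and it reports no path followed from it at a DFT level.

How high is the barrier? The calculation gives a barrier of 82.7 kcal/mol in electronic energy at B3LYP-D3/TZVP in the gas phase (above the separate reactants, each as the data set optimised it on its own). For the whole step it gives a reaction energy of 24.0 kcal/mol in electronic energy at B3LYP-D3/TZVP in the gas phase (between the molecules of the two sides, each as the data set optimised it on its own). At this level the calculation puts the step further uphill than the forecaster's guess of close to thermoneutral. For the way back it gives a 58.7 kcal/mol reverse barrier in electronic energy at B3LYP-D3/TZVP in the gas phase (above the product as the data set optimised it on its own).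

What became of each item? On the barrier: the blind forecast of 48.0 kcal/mol for the barrier in electronic energy at B3LYP-D3/TZVP in the gas phase (above the separate reactants, each as the data set optimised it on its own) lies 34.7 kcal/mol under the calculated value. On the position of the transition state: the blind forecast that the transition state would be central holds: this is a central transition state. On the forming nitrogen-nitrogen bond: the blind forecast of 1.88 Å for N2-N1 at the transition state is 0.12 Å shorter than the calculated value and counts as a hit. On the breaking bond: the forecast of 2.00 Å for N2-C3 is 0.25 Å longer than the calculated value.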